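`CCC(=O)c1cccc[c:4]1[O:9][C:6](SC)=[S:5]>>CCC(=O)c1cccc[c:4]1[S:5][C:6](SC)=[O:9]`

`CS[C:6](=[S:5])[O:9][c:4]1ccccc1-c1ccc(Br)cc1>>CS[C:6]([S:5][c:4]1ccccc1-c1ccc(Br)cc1)=[O:9]`

As drawn, from left to right, either reaction is a 1,3 shift of an aryl group from oxygen to sulfur in O-aryl thiono compounds.

The single change between the two structures is the group on the ring carbon next to C4. The propanoyl member carries a propanoyl group there, a three-carbon chain joined to the ring through its carbonyl carbon. The 4-bromophenyl member carries a second benzene ring, joined by a carbon-carbon bond and bearing bromine at the position opposite that link. Everything else is shared. Each reactant is a benzene ring whose carbon C4 holds the oxygen O9. O9 links the ring to C6, and C6 bears a double bond to the sulfur S5 and a methylthio group. In both reactions C4-S5 forms and C4-O9 breaks. In the same step O9-C6 rises to a double bond and C6-S5 drops to a single bond. The changed group holds none of these bonds: it stands on the neighbour of C4, an atom that gains one bond and loses another, and its own atoms stay as drawn. Each product has the ring on S5, with S5 linked to C6, and C6 carries the carbonyl oxygen O9 and the methylthio group.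

Each structure is the one optimised at B3LYP-D3(BJ)/def2-SVP, whatever the level of its energy; at 1.0 kcal/mol or less a gap counts as too close to call; either member's barrier starts from the reactant at its lowest located minimum; every barrier below is an electronic energy in the gas phase.

At B3LYP-D3(BJ)/def2-SVP one finds a barrier of 40.6 kcal/mol for the propanoyl member and of 40.8 kcal/mol for the 4-bromophenyl member: 0.2 kcal/mol apart, and so too close to call.

At ωB97M-V/def2-TZVP the calculation gives 41.2 kcal/mol for the propanoyl member and 42.5 kcal/mol for the 4-bromophenyl member: the propanoyl member has the lower barrier, by 1.3 kcal/mol.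

The barriers move by +0.6 kcal/mol for the propanoyl member and by +1.7 kcal/mol for the 4-bromophenyl member between B3LYP-D3(BJ)/def2-SVP and ωB97M-V/def2-TZVP; the gap between the two, counted as the 4-bromophenyl member's barrier less the propanoyl member's, changes from +0.2 kcal/mol to +1.3 kcal/mol, by 1.1 kcal/mol.

Taking the counted pairs of the class together, 160 pairs of 145 reactions, 1.7 kcal/mol is the median size of a barrier's move and 0.2 kcal/mol that of a gap's; eight of ten gaps move by 0.4 kcal/mol or less; where the gap is called at B3LYP-D3(BJ)/def2-SVP, in 41 pairs, the order holds at ωB97M-V/def2-TZVP in 33, turns in none and is too close to call in 8; the class's count takes in this pair too.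

Should a further pair of this class come up, the estimate of the gap at ωB97M-V/def2-TZVP is the gap at B3LYP-D3(BJ)/def2-SVP, to within 0.4 kcal/mol in eight cases of ten; the barriers themselves move at least twice as far: 1.7 kcal/mol in the median against 0.2 kcal/mol; these numbers leave aside how near either level comes to the truth.

Worked on this pair: a move of 1.1 kcal/mol, beyond the allowance of 0.4 kcal/mol; the order of the two is too close to call at B3LYP-D3(BJ)/def2-SVP and called at ωB97M-V/def2-TZVP, with the propanoyl member the lower.

How often such an estimate holds was counted on some computed cases of the class; for further cases it may hold less often.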